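I start with what the forecaster could see, and what it could not. It saw the two structures, the bonds that change, the level, the medium and the question asked. It saw no number of the calculation. Here is that same view: `CC(=O)OCC[S:1]C.COC(=O)[CH2:9][Cl:2]>>COC(=O)[CH2:9][S@+:1](C)CCOC(C)=O.[Cl-:2]`.

As drawn, from left to right, this step is a bimolecular alkylation of a sulfide by an alkyl halide to a sulfonium salt.

Partner A is `C[S:1]CCOC(C)=O`, which bears S1, and partner B is `COC(=O)[CH2:9][Cl:2]`, which bears Cl2 and C9.

I read the drawing before anything else. S1 carries a methyl group and a two-carbon chain, and that chain ends at the oxygen of an acetate ester. C9 is a methylene carbon between Cl2 and the carbonyl carbon of a methyl ester. S1-C9 forms and C9-Cl2 breaks. The left side is two neutral molecules. The right side is a cation with its positive charge on S1, plus a chloride anion. I commit to that reading and go on.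

Now the forecaster's reasoning. The forecaster reasoned that S1 would attack C9 from the back and push chloride out. It thought the neighbouring ester carbonyl would activate C9 for that attack. It judged chloride to be a good leaving group. It expected the polar continuum to support the departure of chloride. It thought the arm on sulfur would be remote from C9 and would only mildly lower the nucleophilicity of S1. The forecaster reasoned that charge would be created here rather than transferred, and that the barrier should exceed that of an anionic nucleophile. It guessed a figure for that barrier. It expected the product side to be endothermic in electronic energy. The forecaster concluded that this ion formation would make the transition state late. It expected C9-Cl2 to be stretched beyond its normal length at that point, and it expected S1-C9 to be still longer than the final bond. It guessed a distance for each of the two.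

I leave the forecast there and turn to the calculation, one question at a time. How many events lie on the path? The path runs in one stage. The saddle point has a single imaginary frequency of 417i cm-1. Which bonds move in that mode? In the calculation, S1-C9 makes up 49% of the stretching of the two forming and breaking bonds in the imaginary mode, and C9-Cl2 makes up 51% of the stretching of the two forming and breaking bonds in the imaginary mode.

Geometry next, and I begin with the bond that goes. Partner B opens with a C9-Cl2 distance of 1.83 Å at the reactant end of the path. The optimised saddle point has a C9-Cl2 distance of 2.35 Å at the transition state. The forecast of 2.35 Å for C9-Cl2 came out exactly right, which counts as a hit. Now the bond that comes. The same structure has an S1-C9 distance of 2.44 Å. The forecast of 2.45 Å for S1-C9 came out 0.01 Å too long, which counts as a hit. For scale, the cation on the right of the arrow holds an S1-C9 distance of 1.83 Å at the product end of the path.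

Bond orders come next. The bond orders are of Wiberg's kind, in the IAO basis and the charges are IAO charges, at B3LYP-D3(BJ)/ma-def2-SVP (with p functions on hydrogen). The saddle point shows S1-C9 with a bond order of 0.40 at the transition state and C9-Cl2 with a bond order of 0.43. How far is that from each end? S1-C9 has covered 41% of the way to its product bond order, and C9-Cl2 has covered 56% of the way to its product bond order. On average the two forming and breaking bonds stand at 48% of their change in bond order. The blind forecast that the transition state would be late does not hold: the saddle point is central.

Where does the charge go? Sulfur goes from a charge of 0.05 e on S1 at the reactant end of the path to a charge of 0.32 e on S1 at the transition state. Chlorine goes from a charge of -0.13 e on Cl2 at the reactant end of the path to a charge of -0.59 e on Cl2 at the transition state. Carbon goes from a charge of -0.25 e on C9 at the reactant end of the path to a charge of -0.19 e on C9 at the transition state. Counted by molecule, partner A has given up 0.40 e of charge at the transition state, and partner B has taken up 0.40 e of charge at the transition state.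

I need energies now. Barriers are counted from the separated molecules; unless something else is named they are given in electronic energy, in a conductor-like polarizable continuum model of acetonitrile, at ωB97M-V/def2-TZVP//B3LYP-D3(BJ)/ma-def2-SVP (with p functions on hydrogen); the geometries were optimised in that medium too. Between the two sides of the arrow, the calculation has a reaction energy of 0.6 kcal/mol in electronic energy between the separate, relaxed molecules of the two sides at ωB97M-V/def2-TZVP//B3LYP-D3(BJ)/ma-def2-SVP (with p functions on hydrogen) in a conductor-like polarizable continuum model of acetonitrile. Which orbital pairing is the narrower? The gap from the HOMO of partner B to the LUMO of partner A at B3LYP-D3(BJ)/ma-def2-SVP (with p functions on hydrogen), 7.8 eV, is larger than the gap from the HOMO of partner A to the LUMO of partner B at B3LYP-D3(BJ)/ma-def2-SVP (with p functions on hydrogen), 5.8 eV.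

What does the saddle geometry cost each partner? The electronic distortion energy of partner B at B3LYP-D3(BJ)/ma-def2-SVP (with p functions on hydrogen) in a conductor-like polarizable continuum model of acetonitrile, 27.1 kcal/mol, is larger than that of partner A, 1.9 kcal/mol. One line brings in the interaction as well. The 1.9 kcal/mol of electronic energy to distort partner A, the 27.1 kcal/mol of electronic energy to distort partner B and the electronic interaction energy of -20.4 kcal/mol between them add up to the barrier of 8.6 kcal/mol in electronic energy above the separated molecules at B3LYP-D3(BJ)/ma-def2-SVP (with p functions on hydrogen) in a conductor-like polarizable continuum model of acetonitrile.

Last comes the climb I commit to, a barrier of 18.0 kcal/mol in electronic energy above the separated molecules at ωB97M-V/def2-TZVP//B3LYP-D3(BJ)/ma-def2-SVP (with p functions on hydrogen) in a conductor-like polarizable continuum model of acetonitrile. The blind forecast of 25.0 kcal/mol for the barrier in electronic energy above the separated molecules at ωB97M-V/def2-TZVP//B3LYP-D3(BJ)/ma-def2-SVP (with p functions on hydrogen) in a conductor-like polarizable continuum model of acetonitrile came out 7.0 kcal/mol too high.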